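Which bonds change when this sulfilimine comes apart into two molecules?

Start from the drawing: `CC[S:1]([CH2:7][CH3:8])=[N:4]C(=O)c1ccc(Cl)cc1>>[CH2:8]=[CH2:7].CC[S:1][NH:4]C(=O)c1ccc(Cl)cc1`. The left side is one molecule, `CC[S:1]([CH2:7][CH3:8])=[N:4]C(=O)c1ccc(Cl)cc1`. S1 carries two ethyl groups and is drawn double-bonded to nitrogen N4. In the labelled ethyl group, C7 is the methylene carbon on S1 and C8 is the methyl carbon, with H8 among its three hydrogens. N4 bears a para-chlorobenzoyl group through its carbonyl carbon.

The step drawn here, read from left to right, is a syn elimination of a sulfilimine over five centres, the nitrogen taking the beta hydrogen, giving an alkene and a sulfenamide.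

The right side has two molecules. One is ethene, `[CH2:8]=[CH2:7]`, made of C7 and C8, and these two carbons bear two hydrogens each and no other group. The other is the sulfenamide `CC[S:1][NH:4]C(=O)c1ccc(Cl)cc1`, in which the sulfur-nitrogen bond is drawn single. New on the product side is H8-N4, which gives the amide nitrogen its hydrogen. Gone are H8-C8 and C7-S1. With C7 parted from S1 and C8 parted from H8, C8-C7 rises to a double bond. S1 has lost one of its two ethyl groups, and that group leaves as the ethene, short of the hydrogen now on N4.

Both reaction energies are taken between the separate, relaxed molecules of the two sides, the reactant side's energy being taken off the product side's; the class is one in which one molecule becomes two; a single level serves throughout, B3LYP-D3(BJ)/def2-SVP in the gas phase, for geometries and harmonic frequencies too. This step has an electronic reaction energy of 2.6 kcal/mol; with zero-point energy it stands at -0.1 kcal/mol: a correction of -2.7 kcal/mol. The correction is a change in zero-point energy, the energy that every vibration keeps even at absolute zero: two molecules made from one have fewer vibrations together than the one had. Across all classes, over 8,900 computed steps in which one molecule becomes two (none larger than 27 non-hydrogen atoms), the middle one of the corrections is -3.7 kcal/mol; four in five stay between -5.0 kcal/mol and -2.4 kcal/mol; a step of an unknown class can go by the rule by the count of molecules: take 3.7 kcal/mol off its electronic reaction energy, with a margin of 1.3 kcal/mol. The 95 steps counted for this class have their median correction at -2.6 kcal/mol, and four in five of the corrections lie between -3.0 kcal/mol and -2.3 kcal/mol; this step's own correction lies inside that range. For a further step of the class: take 2.6 kcal/mol off its electronic reaction energy to obtain the one with zero-point energy; margin 0.4 kcal/mol (how far that range reaches from its median: at least four in five of the counted steps stay within that margin); a margin here is on the correction alone, not on the reaction energy's own accuracy. Here the rule by the count of molecules yields -1.1 kcal/mol and the calculation -0.1 kcal/mol: a gap of 1.0 kcal/mol, inside that rule's margin of 1.3 kcal/mol. With the class's median instead, 2.6 kcal/mol less 2.6 kcal/mol makes 0.0 kcal/mol, 0.1 kcal/mol away from the computed -0.1 kcal/mol, inside the class's margin of 0.4 kcal/mol; of the two the class's rule lands nearer. With the geometries unchanged, a better level, ωB97M-V/def2-TZVP, gives this step an electronic reaction energy of +6.6 kcal/mol. With zero-point energy that makes +3.9 kcal/mol, which is uphill, not downhill.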